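In the reaction as drawn, `[H]/N=[CH:6]\[N:8](C)[C:4](=O)[NH:9]O>>C[N:8]=[C:4]=O.[H]/N=[CH:6]\[NH:9]O`, a methyl group sits on N8, a carbonyl oxygen on C4, a hydroxy group and a hydrogen on N9, and a hydrogen and an imine nitrogen on C6. What changes in this step is this: a carbon-nitrogen bond forms, two carbon-nitrogen bonds break and a carbon-nitrogen single bond becomes a double bond; the class of this step holds steps that start from one molecule, taken from a public data set and computed anew, that share one pattern of such changes with it. The sorting looks at the changing bonds and at which of them share an atom, at nothing beyond in the molecule; the members hold up to 10 non-hydrogen atoms. The single reactant, `[H]/N=[CH:6]\[N:8](C)[C:4](=O)[NH:9]O`, is a urea with C4 as its carbonyl carbon between N8 and N9. N8 carries no hydrogen: its three bonds go to the methyl carbon, to C4 and to C6. C6 is the carbon of a terminal imine, joined to N8 by a single bond, and N9 is the hydroxylated nitrogen of the urea. N8-C6 breaks and N9-C4 breaks, which parts the urea into two fragments. N9-C6 forms, so C6 passes from N8 to N9. At the saddle point C4, N8, C6 and N9 form a ring of four atoms. N8-C4 rises to a double bond. One product is methyl isocyanate, `C[N:8]=[C:4]=O`, in which C4 now bears two double bonds, one to N8 and one to oxygen. The other is a hydroxyformamidine, `[H]/N=[CH:6]\[NH:9]O`, in which N9 now bears C6 in place of C4. Geometries from B3LYP-D3(BJ)/def2-SVP; on them electronic energies in the gas phase, barriers from the minimum at the reactant end of the path. From B3LYP/def2-SVP to B3LYP-D3(BJ)/def2-SVP this step's barrier goes from 53.6 kcal/mol to 53.8 kcal/mol: by +0.2 kcal/mol. In its class, 162 steps computed alike, the same change comes to -0.7 kcal/mol in the median and to between -1.6 kcal/mol and +0.2 kcal/mol in eight of ten: this step lies at the upper edge of that span. The class's median move, -0.7 kcal/mol, is smaller than the allowance, so it is the allowance that counts; what carries over to a next step computed alike is the barrier at B3LYP/def2-SVP plus the class's median, with an allowance of 0.9 kcal/mol, as an estimate of the barrier at B3LYP-D3(BJ)/def2-SVP: of the steps counted, eight of ten or more bear that out. Left as it stands, this step's 53.6 kcal/mol at B3LYP/def2-SVP lies 0.2 kcal/mol from its barrier at B3LYP-D3(BJ)/def2-SVP; the class's median added gives a sum of 52.9 kcal/mol, 0.9 kcal/mol away: within the allowance; for this one step adding the median widens the miss. This step is one of the 162 steps counted.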